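`CC[C:2](C)=[N+:7]=[N-:9].c1cc([C:5]#[CH:6])ccn1`

Start with what sits on the reacting atoms. C2 of the diazo compound carries an ethyl and a methyl group and is doubly bonded to N7, with N9 as the terminal nitrogen. On the alkyne, C5 bears the pyridine ring and C6 bears a hydrogen.

The step as drawn: `CC[C:2](C)=[N+:7]=[N-:9].c1cc([C:5]#[CH:6])ccn1>>CC[C@:2]1(C)[N:7]=[N:9][C:5](c2ccncc2)=[CH:6]1`

As drawn, from left to right, this step is a 1,3-dipolar cycloaddition of a diazo compound to an alkyne.

Two bonds form, C2-C6 and N9-C5, and a ring of five atoms closes.

The forecaster reasoned that the two alkyl groups on C2 would make the dipole a stronger nucleophile. It reasoned that the pyridine ring would lower the acceptor orbital of the alkyne. Against that, the forecaster expected the same two alkyl groups to get in the way at the forming bond to C6. It argued that an alkyne would need extra distortion to reach its bent geometry.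

For the overall energy, the forecaster reasoned that two pi bonds would be traded for two sigma bonds. It thought the diazo group would shed its high-energy dipolar character. The quaternary C2 should temper the gain, but the forecaster still expected a clearly negative reaction energy.

Time for energies. The level is ωB97M-V/def2-TZVP//B3LYP-D3(BJ)/def2-SVP in the gas phase, the energies are given in electronic energy and a barrier is counted from the separated molecules, unless something else is named.

The calculation gives the step a barrier that comes to 9.5 kcal/mol in electronic energy above the separated molecules at ωB97M-V/def2-TZVP//B3LYP-D3(BJ)/def2-SVP in the gas phase. The blind forecast of 15.0 kcal/mol for the barrier in electronic energy above the separated molecules at ωB97M-V/def2-TZVP//B3LYP-D3(BJ)/def2-SVP in the gas phase came out 5.5 kcal/mol too high.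

Now the kinds of energy, starting from that bare electronic value. Zero-point energy is the vibrational energy a molecule keeps even in its lowest vibrational state. Including it leaves the step with a barrier that comes to 10.2 kcal/mol in electronic energy with zero-point energy above the separated molecules at ωB97M-V/def2-TZVP//B3LYP-D3(BJ)/def2-SVP in the gas phase. Enthalpy gives a barrier that comes to 9.8 kcal/mol in enthalpy above the separated molecules at ωB97M-V/def2-TZVP//B3LYP-D3(BJ)/def2-SVP in the gas phase. Free energy comes in as a barrier that comes to 22.4 kcal/mol in free energy (harmonic, 1 atm) above the separated molecules at ωB97M-V/def2-TZVP//B3LYP-D3(BJ)/def2-SVP in the gas phase. Switching the standard state, the harmonic treatment gives a barrier that comes to 20.5 kcal/mol in free energy (harmonic, 1 M) above the separated molecules at ωB97M-V/def2-TZVP//B3LYP-D3(BJ)/def2-SVP in the gas phase. The Grimme treatment then gives a barrier that comes to 21.5 kcal/mol in free energy (low modes after Grimme, 1 M) above the separated molecules at ωB97M-V/def2-TZVP//B3LYP-D3(BJ)/def2-SVP in the gas phase.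

Next the level of theory, on unchanged geometries. Keeping the structures of the saddle point and of the minima on both sides as B3LYP-D3(BJ)/def2-SVP gave them, the barrier in electronic energy above the separated molecules in the gas phase is 5.9 kcal/mol at B3LYP-D3(BJ)/def2-SVP, 10.8 kcal/mol at M06-2X/def2-TZVP, 6.7 kcal/mol at PBE0-D3(BJ)/def2-TZVP, 9.5 kcal/mol at ωB97X-D/6-311+G(d,p) and 9.5 kcal/mol at ωB97M-V/def2-TZVP.

Continuum solvent comes last. The barrier, counted from the separated molecules, moves by 0.9 kcal/mol on the way from the gas phase into the SMD (solvation model based on density) continuum model of acetonitrile, at B3LYP-D3(BJ)/def2-SVP, in electronic energy: the two values count as about the same.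

Last, where the step leads. The path ends with a reaction energy of -55.8 kcal/mol in electronic energy between the minima at the two ends of the path at ωB97M-V/def2-TZVP//B3LYP-D3(BJ)/def2-SVP in the gas phase. The separate molecules show a reaction energy of -61.6 kcal/mol in electronic energy between the separate, relaxed molecules of the two sides at ωB97M-V/def2-TZVP//B3LYP-D3(BJ)/def2-SVP in the gas phase. The blind forecast of -45.0 kcal/mol for the reaction energy in electronic energy between the separate, relaxed molecules of the two sides at ωB97M-V/def2-TZVP//B3LYP-D3(BJ)/def2-SVP in the gas phase came out 16.6 kcal/mol too high.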